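`CCC(=O)[C@H:6]1[C:7](=O)[O:1][C:2]1=C(C)C`

What happens to the bonds when this four-membered ring gives off carbon dioxide, and how high is the climb?

Let us take it slowly, and begin with the groups on the drawing. C6 carries a propanoyl group and one hydrogen. C7, its neighbour in the ring, is the carbonyl carbon of the lactone and is joined to O1. O1 is joined to C2, and C2 closes the ring back to C6. C2 also has a double bond out of the ring, to a carbon with two methyl groups. The ring is four-membered. Here is the reaction as drawn: `CCC(=O)[C@H:6]1[C:7](=O)[O:1][C:2]1=C(C)C>>CCC(=O)[CH:6]=[C:2]=C(C)C.O=[C:7]=[O:1]`

As drawn, from left to right, this step is a loss of carbon dioxide from a 4-alkylidene beta-lactone to an allene.

Two bonds break, C6-C7 and O1-C2. C6-C2 rises to a double bond in the drawing, and C7-O1 rises to a double bond in the carbon dioxide.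

Now, what might one expect from these structures alone? The forecaster reasoned that negative charge developing at C6 would spread into the ketone of the propanoyl group as C6-C7 stretched. The forecaster thought that the lone pairs of O1 and the double bond on C2 could feed electron density toward C7, but was mistaken about the double bond, which in this enol ester competes with the carbonyl group for a lone pair of O1. The forecaster argued that breaking O1-C2 first would place positive character on a carbon of a double bond. The forecaster expected C6-C7 to lengthen ahead of O1-C2. The forecaster inferred that the path would have one transition state and one stage. The forecaster judged that the stable products and the acyl and alkylidene groups would lower the barrier. The forecaster concluded that the transition state would be central, sitting midway along the path.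

Now we can turn to the calculation. From here on, the level is B3LYP-D3(BJ)/def2-SVP in the gas phase and the energies are given in electronic energy, unless something else is named; a barrier is counted from the minimum at the reactant end of the path. Also, the bond orders are of Wiberg's kind, in the IAO basis.

The bonds to look at are C6-C7 and O1-C2. In the calculation, 2% into the stretch of the path in which the bonds change, the electronic energy at B3LYP-D3(BJ)/def2-SVP in the gas phase stands at 7.5 kcal/mol above the minimum at the reactant end of the path; C6-C7 is 1.55 Å long (bond order 0.89), O1-C2 is 1.57 Å long (0.86).

Where does the transition state lie? The transition state comes at 57% of the stretch of the path in which the bonds change. The blind forecast that the transition state would be central does not hold: judged by how far the bond changes have come at the transition state, 62% on average (under 40% early, over 60% late), the transition state is late; the per cent of the stretch says where it lies on the way, which is another measure.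

How high is it? The calculation gives a barrier of 43.9 kcal/mol in electronic energy above the minimum at the reactant end of the path at ωB97M-V/def2-TZVP//B3LYP-D3(BJ)/def2-SVP in the gas phase. Beside it stands a barrier of 40.3 kcal/mol in electronic energy above the minimum at the reactant end of the path at B3LYP-D3(BJ)/def2-SVP in the gas phase. The blind forecast of 30.0 kcal/mol for the barrier in electronic energy above the minimum at the reactant end of the path at B3LYP-D3(BJ)/def2-SVP in the gas phase lies 10.3 kcal/mol under the calculated value.

And do the two bonds change together or one after the other? The blind forecast that C6-C7 would change before O1-C2 along the path has the numbers leaning against it: they put O1-C2 ahead, though not by enough on every measure for a firm call. O1-C2 reaches half of its change at 42% of the stretch of the path in which the bonds change, and C6-C7 reaches half of its change at 58% of that stretch. The blind forecast that the path would run in one stage holds: along the path the bonds change in one stage.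

Now come back to C6-C7 and O1-C2, on the product side of the transition state. Next, 95% into the stretch of the path in which the bonds change, the electronic energy at B3LYP-D3(BJ)/def2-SVP in the gas phase stands at 21.2 kcal/mol above the minimum at the reactant end of the path; C6-C7 is 2.24 Å long (bond order 0.09), O1-C2 is 2.32 Å long (0.03).

The point at 95% of that stretch is not the path's end: its energy stands 29.7 kcal/mol above the minimum at the product end of the path. The step shows a -8.5 kcal/mol reaction energy in electronic energy between the minima at the two ends of the path at B3LYP-D3(BJ)/def2-SVP in the gas phase.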